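At the reactant end of the path, before any bond has started to change, the molecule is `O=C(/C=C/CB1OCCO1)C(F)(F)F`. The step as drawn is `O=C(C(F)(F)F)/[CH:6]=[CH:9]/[CH2:1][B:3]1OCCO1>>O=C(C(F)(F)F)[C@H:6]([CH:9]=[CH2:1])[B:3]1OCCO1`. As drawn, from left to right, this step is a 1,3-borotropic shift of an allylboron compound.

Read the reactant along its chain. A trifluoromethyl group sits on the carbon of a ketone, and that carbonyl carbon is joined to C6. C6 bears one hydrogen and is double-bonded to C9, which also bears one hydrogen. This double bond is drawn trans. C9 is joined to C1, a methylene carbon, and C1 carries B3. Besides C1, B3 bears two oxygens, and these belong to a cyclic ester of ethylene glycol, with a two-carbon bridge tying one oxygen to the other. The boron therefore stands at one end of a three-carbon stretch, C1, C9 and C6, and the ketone stands at the other end.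

The step moves the boron along that stretch. B3-C6 forms, a new bond from the boron to the carbon that carries the ketone. B3-C1 breaks. In the same step C1-C9 rises to a double bond, and C9-C6 drops to a single bond. No hydrogen changes its carbon, the two oxygens stay on the boron, and the trifluoromethyl group stays on the carbonyl carbon.

The product is `[CH2:1]=[CH:9][C@H:6]([B:3]1OCCO1)C(=O)C(F)(F)F`. In it, C1 is the methylene end of a vinyl group and C9 is the inner carbon of that group. C6 now bears four different groups: a hydrogen, the boron ester, the vinyl group and the trifluoroacetyl group. C6 is thus a stereocentre, drawn with one configuration, and the reactant has no stereocentre. At both ends of the path the boron has three bonds, two to oxygen and one to carbon. The carbon partner is C1 in the reactant and C6 in the product. In the transition state of this step, the ketone's carbonyl group is s-cis to the reacting C9-C6 double bond.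

Energies are electronic, at B3LYP-D3(BJ)/def2-SVP in the gas phase, counted from the minimum at the reactant end of the path; how far a bond has come means the share made of its change in Wiberg bond order between the path's two ends. 37.5 kcal/mol is the barrier, +3.8 kcal/mol the reaction energy. The saddle point in numbers: B3-C6 1.90 Å (bond order 0.41) and B3-C1 1.95 Å (bond order 0.40). The 135 steps of its class, computed alike, have a median of 54% for how far the two forming and breaking bonds have come at the saddle point, and eight of ten lie between 49% and 59%; here it is 52% on the mean: this step lies inside that span. Cut in two at their median reaction energy, +4.5 kcal/mol, these steps part so: the less uphill half has its saddle points at a median of 52%, the other half at 54%: 2 points apart, the less uphill half the less far along, but step by step the tie is weak (a correlation of +0.49 between reaction energy and progress; under +0.50): in this class the two halves do not part clearly; this step is of the less uphill half. Over 154 classes computed alike the classes' saddle points lie at a median of 26% in the most downhill third of the classes, by their median reaction energies (-108.0 kcal/mol to -35.0 kcal/mol), of 39% in the middle third and of 51% in the third at the uphill end (-10.0 kcal/mol to +38.3 kcal/mol); this step's class, at +4.5 kcal/mol, stands in the last third; for related steps textbooks know this direction, the more downhill the earlier the saddle point, as the Hammond postulate. Within 5 points of the median of this step's class: there lie eight of ten or more of its steps, and so much a next step of the class has to allow for.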